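Which bonds change in the step `N(C(=O)c1ccc(-[c:9]2[n:2][n:11][c:5]([n:6][n:8]2)C)cc1)c1nc(c2c(nn(c2)C(C)C)n1)C(N)=O.C1[CH:10]=[CH:4]C1>>C1C[C@H:4]2[C@@H:10]1[C@@:5]1(C)[N:6]=[N:8][C@@:9]2([N:2]=[N:11]1)c1ccc(C(Nc2nc3nn(C(C)C)cc3c(n2)C(N)=O)=O)cc1`, and how high is its barrier?

On the tetrazine ring of the substrate, C9 carries an aryl group, a benzene ring with an amide link at its para position, and C5 carries a methyl group. C9 is bonded to N2 and N8, and C5 is bonded to N11 and N6. In the cyclobutene, C4 and C10 are the two alkene carbons, and each carries one hydrogen. C9-C4 and C5-C10 form as new bonds. C4-C10 turns into a single bond, as do N2-C9, C9-N8, C5-N11 and C5-N6. N11-N2 and N8-N6 each rise to a double bond. In kind, the step is a cycloaddition of an alkene to a tetrazine, as far as the bicycle that still holds nitrogen.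

From the structures, the forecaster expected the empty orbital of the tetrazine to have large lobes on C9 and C5. The filled orbital of the alkene should overlap there. The forecaster pictured both new bonds forming in one early transition state. It reasoned that the aryl group should keep C9 the more electrophilic carbon. It expected C9-C4 to be slightly shorter than C5-C10 in the transition structure. For the barrier, the forecaster argued that the pinched alkene should pay less to pyramidalize than an open alkene would. The forecaster assumed that the methyl group should slightly deactivate the ring. It reasoned that the partners should be fairly well bound on this large flat substrate, which should add to the barrier. Both geometries and energies were taken from OrbMol v2 (a neural network potential). The potential imitates ωB97M-V with def2-TZVPD. Energies and geometries both carry a correction from a small network trained on related steps at the potential's target DFT level.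

Throughout, charges and Wiberg bond orders were computed with GFN2-xTB. The optimised transition state shows lengths of 2.17 Å for C9-C4 and 2.12 Å for C5-C10. The forecast of 2.19 Å for C9-C4 ended up 0.02 Å too long. The forecast of 2.26 Å for C5-C10 proved 0.14 Å too long. The two new bonds carry a C9-C4 bond order of 0.28 and a C5-C10 bond order of 0.31. The alkene carbons show a C4-C10 bond order of 1.52. Within the ring, the two nitrogen-nitrogen bonds show an N11-N2 bond order of 1.55 and an N8-N6 bond order of 1.54. At C9, the ring bonds show an N2-C9 bond order of 1.23 and a C9-N8 bond order of 1.24. At C5, the ring bonds show a C5-N11 bond order of 1.23 and a C5-N6 bond order of 1.23. Which partner gives electrons? The cyclobutene has given up electron density at the saddle point, and the substrate has taken up electron density at the transition state.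

Now the energies. The zero is the two partners' complex, with gas-phase electronic energy. The climb comes out as a 14.8 kcal/mol barrier. The blind guess of 16.0 kcal/mol for the barrier proved 1.2 kcal/mol too high. For the product, the calculation returns an energy change of -23.1 kcal/mol, from start to end of the path. One arrangement and conformer of the partners was followed, and a lower one is not ruled out.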